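`C[C:3](=[CH:1]\O)/[CH:8]=[C:7](\C)N`

One bond has to be made: C7-C1 forms, and nothing in the skeleton is broken. Around it the double bonds are redrawn. C7-C8 drops to a single bond, C3-C8 rises to a double bond, and C3-C1 drops to a single bond.

What does that do to the chain? In the open reactant `C[C:3](=[CH:1]\O)/[CH:8]=[C:7](\C)N` the four labelled carbons run C1, C3, C8, C7. C1 carries the hydroxyl group, C3 a methyl group, C7 a methyl and an amino group. Joining the two ends gives `C[C:3]1=[CH:8][C:7](C)(N)[CH:1]1O`, so a chain with two double bonds turns into a ring with one.

What does the saddle point look like? The reacting atoms C1, C3, C8 and C7 form a ring of four atoms there. The saddle point and the minima on both sides of it were optimised at B3LYP-D3(BJ)/def2-SVP, and every other level is a single point on those geometries.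

How are the energies counted? Throughout, the level is B3LYP-D3(BJ)/def2-SVP in the gas phase and the energies are given in electronic energy, unless something else is named; a barrier is counted from the minimum at the reactant end of the path.

How high is the climb into the closing ring, and how much does the answer depend on the level that is asked? Taking the same functional with and without its added term, and then the other functional with its own basis set, the calculation gives this result: on the geometries optimised at B3LYP-D3(BJ)/def2-SVP, the saddle point's and those of the minima on both sides, the barrier in electronic energy above the minimum at the reactant end of the path in the gas phase comes to 34.3 kcal/mol at B3LYP/def2-SVP, 33.9 kcal/mol at ωB97M-V/def2-TZVP and 33.6 kcal/mol at B3LYP-D3(BJ)/def2-SVP.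

Where does the ring end up relative to the open chain? With the plain functional the calculation gives a reaction energy of 14.9 kcal/mol in electronic energy between the minima at the two ends of the path at B3LYP/def2-SVP//B3LYP-D3(BJ)/def2-SVP in the gas phase. The geometry's own level gives a reaction energy of 14.5 kcal/mol in electronic energy between the minima at the two ends of the path at B3LYP-D3(BJ)/def2-SVP in the gas phase. The other functional gives a reaction energy of 9.4 kcal/mol in electronic energy between the minima at the two ends of the path at ωB97M-V/def2-TZVP//B3LYP-D3(BJ)/def2-SVP in the gas phase.

What is the part of the dispersion term in the barrier? According to the calculation, at B3LYP-D3(BJ)/def2-SVP, in electronic energy, the D3(BJ) dispersion term moves the barrier, counted from the minimum at the reactant end of the path, by 0.7 kcal/mol, which counts as about the same.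

What remains is the change of functional and basis set on the same geometries. For this saddle point, going from B3LYP-D3(BJ)/def2-SVP to ωB97M-V/def2-TZVP//B3LYP-D3(BJ)/def2-SVP, in electronic energy in the gas phase, moves the barrier, counted from the minimum at the reactant end of the path, by 0.3 kcal/mol, which counts as about the same.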